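Read the starting material `CO[C:1](=[CH2:6])[O:5][CH2:9]/[CH:2]=[CH:3]/Br` as drawn. C1 carries a methoxy group, the terminal methylene C6 and the oxygen O5. O5 is tied through the methylene C9 to the alkene C2-C3, and C3 carries the bromine. In the product `CO[C:1]([CH2:6][C@H:3](Br)[CH:2]=[CH2:9])=[O:5]` the bromine sits on a saturated C3, next to a new terminal alkene, and C1 belongs to a methyl ester. On the way C6-C3 forms and O5-C9 breaks. C1-O5 rises to a double bond and so does C9-C2, while C6-C1 drops to a single bond and C2-C3 drops to a single bond. The reacting atoms form a ring of six atoms at the transition state, in the boat shape.

From the structures, the forecaster reasoned that trading one of the two single bonds to oxygen on C1 for a strong ester carbonyl should release energy. It reasoned that moving the bromine from a vinylic to an allylic carbon would take back a small part of this. For the climb, the forecaster expected the methoxy group to ease the rearrangement in its chair form. It expected the boat to pay a penalty on top of that through eclipsing across the ring and repulsion between the flagpole positions, and it thought that the bromine would add next to nothing.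

One convention comes before any energy: unless something else is named, an energy here is an electronic energy at ωB97M-V/def2-TZVP on geometries from B3LYP-D3(BJ)/def2-SVP in the gas phase, and a barrier is counted from the reactant at its lowest located minimum. For this boat the calculation finds a 28.5 kcal/mol barrier in electronic energy above the reactant at its lowest located minimum at ωB97M-V/def2-TZVP//B3LYP-D3(BJ)/def2-SVP in the gas phase. The blind forecast of 31.0 kcal/mol for the barrier in electronic energy above the reactant at its lowest located minimum at ωB97M-V/def2-TZVP//B3LYP-D3(BJ)/def2-SVP in the gas phase came out 2.5 kcal/mol too high. On the energy released, the blind forecast of -21.0 kcal/mol for the reaction energy in electronic energy between the separate, relaxed molecules of the two sides at ωB97M-V/def2-TZVP//B3LYP-D3(BJ)/def2-SVP in the gas phase came out 16.6 kcal/mol too high.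

Now the kind of energy, one step at a time. With zero-point energy included, the same saddle point shows a 26.8 kcal/mol barrier in electronic energy with zero-point energy above the reactant at its lowest located minimum at ωB97M-V/def2-TZVP//B3LYP-D3(BJ)/def2-SVP in the gas phase. Next comes a 26.6 kcal/mol barrier in enthalpy above the reactant at its lowest located minimum at ωB97M-V/def2-TZVP//B3LYP-D3(BJ)/def2-SVP in the gas phase. The plain harmonic treatment then yields a 27.5 kcal/mol barrier in free energy (harmonic, 1 atm) above the reactant at its lowest located minimum at ωB97M-V/def2-TZVP//B3LYP-D3(BJ)/def2-SVP in the gas phase. In the treatment of low modes after Grimme, the entropy of each vibration lies between that of a harmonic oscillator and that of a free rotor, closer to the rotor the softer the vibration is, while zero-point energy and enthalpy stay harmonic. Handled this way, the step has a 27.2 kcal/mol barrier in free energy (low modes after Grimme, 1 atm) above the reactant at its lowest located minimum at ωB97M-V/def2-TZVP//B3LYP-D3(BJ)/def2-SVP in the gas phase. At the other standard state it has a 27.2 kcal/mol barrier in free energy (low modes after Grimme, 1 M) above the reactant at its lowest located minimum at ωB97M-V/def2-TZVP//B3LYP-D3(BJ)/def2-SVP in the gas phase.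

There remains the starting point of the count. Taken from the other zero, the computed climb is a 26.4 kcal/mol barrier in electronic energy above the minimum at the reactant end of the path at ωB97M-V/def2-TZVP//B3LYP-D3(BJ)/def2-SVP in the gas phase.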